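As drawn in `C[C:6](=[O:9])[C:2](C(F)(F)F)=[C:1]=[O:5].CO[C:10]#[CH:7]>>CO[c:10]1[o:9][c:6](C)[c:2](C(F)(F)F)[c:1](=[O:5])[cH:7]1`, a trifluoromethyl group sits on C2, and `C[C:6](=[O:9])[C:2](=[C:1]=[O:5])c1cccnc1` carries a 3-pyridyl group on that same atom. In both molecules C2 stands between C1, the ketene carbon bearing O5, and C6, which bears a methyl group and the carbonyl oxygen O9. The partner `[CH:7]#[C:10]OC` brings its terminal carbon C7 and C10, the carbon with the methoxy group. The new bonds are C1-C7 and O9-C10, so the varied group stands on an atom that forms no new bond, next to C1.

The forecaster reasoned that the trifluoromethyl group would pull electron density out of the C2-C1 system and would make C1 more electrophilic. The forecaster judged the 3-pyridyl group a weaker acceptor. Its ring should conjugate with the ketene in the reactant, and it should give up part of that conjugation on the way to the product ring. The forecaster expected the trifluoromethyl member to have the lower barrier, and it reasoned that a group acting directly on C1 should open a plain gap.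

Barriers are counted from the separated molecules; unless something else is named they are given in electronic energy, in the gas phase, at ωB97M-V/def2-TZVP//B3LYP-D3(BJ)/def2-SVP. On the direction of the effect, the blind forecast that the trifluoromethyl member would have the lower barrier holds: the barrier in electronic energy above the separated molecules at ωB97M-V/def2-TZVP//B3LYP-D3(BJ)/def2-SVP in the gas phase for the 3-pyridyl member, 11.0 kcal/mol, is higher than that for the trifluoromethyl member, 9.4 kcal/mol. The blind forecast of 3.0 kcal/mol for the gap by which the trifluoromethyl member would lie below the other, both barriers taken in electronic energy above the separated molecules at ωB97M-V/def2-TZVP//B3LYP-D3(BJ)/def2-SVP in the gas phase, came out 1.4 kcal/mol too large, which counts as a hit. The barrier in electronic energy above the separated molecules at ωB97M-V/def2-TZVP//B3LYP-D3(BJ)/def2-SVP in the gas phase of the trifluoromethyl member lies 1.6 kcal/mol below that of the 3-pyridyl member.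

The transition states come next, and the bond orders are of Wiberg's kind, in the IAO basis and the charges are IAO charges, at B3LYP-D3(BJ)/def2-SVP. The bond to ask about is C1-C7, whose carbon C1 stands next to the varied group. C1-C7 is further along than O9-C10 at the transition state of the trifluoromethyl member, and C1-C7 is further along than O9-C10 at the transition state of the 3-pyridyl member. The transition state is early in both members. The two members are about the same in the mean share of their change in bond order that the two forming bonds have made, the charge on O9, the charge on C1, the charge on C10, the charge on C7 and the synchronicity, all at the transition state.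

Both products, `CO[c:10]1[cH:7][c:1](=[O:5])[c:2](C(F)(F)F)[c:6](C)[o:9]1` and `CO[c:10]1[cH:7][c:1](=[O:5])[c:2](-c2cccnc2)[c:6](C)[o:9]1`, keep the varied group on C2, now a ring atom beside the carbonyl carbon C1. The reaction energy in electronic energy between the separate, relaxed molecules of the two sides at ωB97M-V/def2-TZVP//B3LYP-D3(BJ)/def2-SVP in the gas phase for the 3-pyridyl member, -73.0 kcal/mol, is lower than that for the trifluoromethyl member, -68.0 kcal/mol. The geometry calculation itself supplies a second comparison, in which the barrier in electronic energy above the separated molecules at B3LYP-D3(BJ)/def2-SVP in the gas phase for the trifluoromethyl member, 2.9 kcal/mol, is lower than that for the 3-pyridyl member, 5.6 kcal/mol.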